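The forecaster had the drawing to work from: the structures, the bonds that change, the level, the medium and what was asked. It saw no number of the calculation, so it had no energy, no distance and no geometry of the saddle point.

The step on the page is `CO/[CH:1]=[CH:6]/COC/[CH:2]=[CH:3]/[C:9](F)=[CH2:8]>>CO[C@H:1]1[CH2:8][C:9](F)=[CH:3][C@H:2]2COC[C@@H:6]21`. The step drawn here, read from left to right, is an intramolecular Diels-Alder reaction.

Read the chain from left to right, as you would read any substrate on a scheme. A methoxy group sits on C1, and C1 is double-bonded to C6. From C6 a tether of three atoms, a methylene, an ether oxygen and a methylene, runs to C2. C2 is double-bonded to C3, C3 is joined to C9, and C9 carries the fluorine and is double-bonded to the terminal methylene C8. Those four carbons, C2, C3, C9 and C8, are the diene, and C1-C6 is the dienophile. C8-C1 forms, and C2-C6 forms. C1-C6 drops to a single bond, C8-C9 drops to a single bond, C3-C2 drops to a single bond, and C9-C3 rises to a double bond. The product has a six-membered carbon ring fused to a five-membered ring that holds the ether oxygen. The path looked at here has a trans ring fusion at its saddle point.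

The forecaster reasoned that the methoxy group would make C6 the nucleophilic end of the dienophile. It thought the fluorine on C9 would leave C8 relatively electrophilic, which is probably mistaken, since π donation from fluorine tends to make C8 the nucleophilic end of the diene. With C8 taken as electrophilic, the best polar pairing would put C6 on C8, but the forecaster reasoned that the tether would force C6 onto C2. The forecaster expected C2-C6 to gain from the short connection and from the nucleophilic C6, so it expected this bond to be the tighter one at the saddle point. C8-C1 was expected to stay longer, since the forecaster judged C1 a poor partner in this direction. The forecaster reasoned that a tether closing a five-membered ring would cost little entropy. It argued that the supposedly mismatched polarity and the trans approach would still raise the cost. The forecaster concluded that one fairly advanced bond, one long bond and a partly flattened diene would make a central transition state.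

Now to the saddle point itself, starting with the tethered bond. The optimised structure has a C2-C6 distance of 2.09 Å at the transition state. The forecast of 2.15 Å for C2-C6 came out 0.06 Å too long, which counts as a hit. At the other end of the new six-membered ring, the calculation places a C8-C1 distance of 2.38 Å. The forecast of 2.50 Å for C8-C1 came out 0.12 Å too long, which counts as a hit. The finished rings have a C2-C6 distance of 1.53 Å at the product end of the path and a C8-C1 distance of 1.55 Å.

Next comes the price of reaching that structure. Here the level is ωB97M-V/def2-TZVP//B3LYP-D3(BJ)/def2-SVP in the gas phase, energies are told in electronic energy with zero-point energy and a barrier is measured from the reactant at its lowest located minimum, save where something else is named. Getting over the saddle point takes a barrier of 35.4 kcal/mol in electronic energy with zero-point energy above the reactant at its lowest located minimum at ωB97M-V/def2-TZVP//B3LYP-D3(BJ)/def2-SVP in the gas phase. The blind forecast of 24.0 kcal/mol for the barrier in electronic energy with zero-point energy above the reactant at its lowest located minimum at ωB97M-V/def2-TZVP//B3LYP-D3(BJ)/def2-SVP in the gas phase came out 11.4 kcal/mol too low. Carrying on to the ring-closed compound, the step ends with a reaction energy of -29.4 kcal/mol in electronic energy with zero-point energy between the reactant and the product, each at its lowest located minimum at ωB97M-V/def2-TZVP//B3LYP-D3(BJ)/def2-SVP in the gas phase. As for the way between those two ends, along the path the bonds change in one stage.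

To see how the bonding stands at the top of the climb, a chemist wants bond orders. Charges are IAO charges and bond orders are Wiberg bond orders in the IAO basis, at B3LYP-D3(BJ)/def2-SVP. The two new contacts show C2-C6 with a bond order of 0.42 at the transition state and C8-C1 with a bond order of 0.32. Along the old diene the saddle point has C8-C9 with a bond order of 1.49, C9-C3 with a bond order of 1.35 and C3-C2 with a bond order of 1.41. The dienophile bond comes in as C1-C6 with a bond order of 1.40.

How far have the new bonds travelled from the open chain? C2-C6 has made 43% of its change in bond order, and C8-C1 has made 33% of its change in bond order. The two forming bonds have made 38% of their change in bond order on average. The blind forecast that the transition state would be central does not hold: this is an early transition state.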